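`C=C/[CH:7]=[N+:4](/C)[O-:3].FC[C:1]#[CH:2]>>C=C[C@H:7]1[N:4](C)[O:3][C:1](CF)=[CH:2]1`

`C/[N+:4]([O-:3])=[CH:7]/C1CC1.FC[C:1]#[CH:2]>>C[N:4]1[O:3][C:1](CF)=[CH:2][C@@H:7]1C1CC1`

Read from left to right, both reactions drawn here are of one class: each is a 1,3-dipolar cycloaddition of a nitrone to an alkyne.

In the vinyl member and the cyclopropyl member alike, the alkyne is the same molecule: a terminal alkyne whose C1 carries a fluoromethyl group and whose C2 carries a hydrogen. The nitrone core is shared as well. C7 is doubly bonded to N4, N4 bears a methyl group and the formal positive charge, and O3 bears the formal negative charge. Two new bonds form in each reaction, C7-C2 and O3-C1, and no bond is drawn as breaking. C7-N4 drops to a single bond, and C2-C1 drops to a double bond. The one group that differs stands directly on C7, an atom that gains a bond: a vinyl group in the vinyl member, and in the cyclopropyl member a cyclopropyl group, joined through one carbon of its three-membered ring. Neither group has a bond drawn as changing. Each product is a five-membered ring running N4, O3, C1, C2, C7. It keeps the fluoromethyl group on C1 and the methyl group on N4, and C7, still bearing its hydrogen and the varied group, is drawn as a stereocentre.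

The two barriers have one kind of zero: the separated molecules; all barriers here are electronic energies from one level, B3LYP-D3(BJ)/def2-SVP; no lower barrier is named where the two lie within 1.0 kcal/mol; both media are asked on one set of geometries, optimised in the gas phase. The vinyl member comes to a barrier of 8.0 kcal/mol in the gas phase, the cyclopropyl member to one of 5.4 kcal/mol; between the two lies a gap of 2.6 kcal/mol, the cyclopropyl member being the lower. In a conductor-like polarizable continuum model of acetonitrile the barrier is 12.1 kcal/mol for the vinyl member and 9.7 kcal/mol for the cyclopropyl member; the cyclopropyl member's is the lower by 2.4 kcal/mol. Going from the gas phase to the conductor-like model of acetonitrile, the barrier of the vinyl member moves by +4.1 kcal/mol, that of the cyclopropyl member by +4.3 kcal/mol: the gap (the cyclopropyl member's barrier less the vinyl member's) goes from -2.6 kcal/mol to -2.4 kcal/mol and so moves by 0.2 kcal/mol. Among 266 counted pairs that 274 reactions of the class form, barriers move by 4.0 kcal/mol in the median, gaps by 0.4 kcal/mol, each taken without its sign; in eight of ten pairs the gap moves by 0.8 kcal/mol at most; where the gap is called in the gas phase, in 183 pairs, the order holds in the conductor-like model of acetonitrile in 162, turns in 1 and is too close to call in 20; this pair is one of those counted. Turning to a further pair of the class, the gap in the conductor-like model of acetonitrile is usually found within 0.8 kcal/mol of the gap in the gas phase; a single barrier is another matter: its median move, 4.0 kcal/mol, is at least twice the gap's, 0.4 kcal/mol; the 0.8 kcal/mol comes from the spread of the gaps' moves and holds nothing of the error of the continuum model. This pair's gap moves by 0.2 kcal/mol, within the 0.8 kcal/mol that eight of ten keep; and the order stands: the lower barrier is the cyclopropyl member's in the gas phase and in the conductor-like model of acetonitrile.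

How often such an estimate holds was counted on some computed cases of the class; for further cases it may hold less often.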